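Bonds to make and break, from `C[C:9](=[O:4])[N:6](O)[C:7](N)=O>>C/[C:9]([O:4][C:7](N)=O)=[N:6]\O`: C7-O4 forms and C7-N6 breaks. This step is classed by the bonds that change in it: a carbon-oxygen bond forms, a carbon-nitrogen bond breaks, a carbon-nitrogen single bond becomes a double bond and a carbon-oxygen double bond becomes a single bond; the other members are steps that start from one molecule, taken from two public data sets and computed anew, that share this pattern. For the class it counts which bonds change and which of them share an atom, nothing else in the molecule; no member has more than 10 non-hydrogen atoms. Start with the reactant, one open-chain molecule. N6 carries three things: a hydroxyl group, the acetyl carbon C9 and the carbamoyl carbon C7. C9 bears a methyl group and O4 as its carbonyl oxygen. C7 bears an amino group and a carbonyl oxygen of its own. O4 and C7 have no bond between them in the reactant; the chain from one to the other runs through C9 and N6. Note for later: the four changing bonds close on themselves, with C7, O4, C9 and N6 each sitting on two of them. At the saddle point these reacting atoms form a ring of four atoms. In the same step, C9-N6 rises to a double bond and C9-O4 drops to a single bond. New in the product: the carbamoyl group hangs on O4, a single-bonded bridge between C7 and C9, and C9 bears the methyl group, O4 and a double bond to N6. N6 now has two partners, C9 and its hydroxyl oxygen, with the hydroxyl group drawn on the same side of that double bond as the methyl group. Both barriers are electronic energies in the gas phase, counted from the minimum at the reactant end of the path, on geometries from B3LYP-D3(BJ)/def2-SVP. -1.5 kcal/mol: by so much this step's barrier moves from B3LYP-D3(BJ)/def2-SVP, 52.5 kcal/mol, to ωB97M-V/def2-TZVP, 51.0 kcal/mol. Of its class 122 steps are computed alike: for them that move has a median of -1.3 kcal/mol, and eight of ten lie between -2.6 kcal/mol and +2.0 kcal/mol: this step lies inside that span. A median move of -1.3 kcal/mol is less than the scatter around it: the allowance counts for more than the median; take the barrier at B3LYP-D3(BJ)/def2-SVP of a next step computed alike and add the median of its class; the barrier at ωB97M-V/def2-TZVP should lie within 3.3 kcal/mol of that: of the steps counted, eight of ten or more bear that out. With nothing added this step's barriers at B3LYP-D3(BJ)/def2-SVP and at ωB97M-V/def2-TZVP lie 1.5 kcal/mol apart; the sum with the median, 51.2 kcal/mol, is 0.2 kcal/mol off, within the allowance. This step is itself among the 122 steps counted.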